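`c1ccc(/[N:9]=[CH:4]/[O:2][c:6]2ccccc2)cc1`

Two phenyl rings sit at the reacting atoms of this step, one on O2 and one on N9, and a carbon with a single hydrogen, C4, stands between those two atoms: `c1ccc(/[N:9]=[CH:4]/[O:2][c:6]2ccccc2)cc1>>c1ccc([N:9]([CH:4]=[O:2])[c:6]2ccccc2)cc1`. As drawn, from left to right, this step is a Chapman rearrangement.

What is the molecule on the left? It is an imidate. C4 carries its hydrogen, a single bond to O2 and a double bond to N9. O2 has two neighbours, C4 and C6, and C6 is a ring carbon of one phenyl group. N9 also has two neighbours, C4 and a ring carbon of the other phenyl group. The chain C6, O2, C4, N9 spans three bonds, and its two ends are the atoms of the new bond.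

What is the molecule on the right? It is a formamide. C4 carries its hydrogen, a double bond to O2 and a single bond to N9. O2 has C4 as its one neighbour. N9 has three neighbours: C4, C6 and the ring carbon of the other phenyl group.

Which bonds are new, and which are gone? C6-N9 is the new bond, and C6-O2 is lost. Between the two drawings, O2-C4 rises to a double bond and C4-N9 drops to a single bond.

What else sits at C6? Two ring carbons are its other neighbours on both sides, and it bears no hydrogen. Neither phenyl ring carries a substituent.

The comparison is of electronic energies in the gas phase; each reaction energy is taken between the reactant and the product, each at its lowest located minimum; the two levels differ in how the energy is computed, not in the structures: the geometries are those of B3LYP-D3(BJ)/def2-SVP. The reaction energy of this step is -14.4 kcal/mol at B3LYP/def2-SVP, -17.7 kcal/mol at B3LYP-D3(BJ)/def2-SVP: the reaction energy shifts by -3.3 kcal/mol. In this class, with 151 steps counted, shifts run from -3.4 kcal/mol to -1.7 kcal/mol in eight cases of ten, with a median of -2.4 kcal/mol; among those counted, this step lies inside that span. Given a further step of the class, take 2.4 kcal/mol off its reaction energy at B3LYP/def2-SVP to estimate the one at B3LYP-D3(BJ)/def2-SVP, give or take 1.0 kcal/mol, that span's farthest reach from its median; such a margin covers the move from one level to the other and says nothing of the error left at the second. Applied to this step, the rule turns -14.4 kcal/mol into -16.8 kcal/mol (less 2.4 kcal/mol), where B3LYP-D3(BJ)/def2-SVP gives -17.7 kcal/mol, 0.9 kcal/mol away, inside the margin.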